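The forecaster's first thought on seeing `C[C@@H:6]1[CH:5]=[C:3](c2cccc(F)c2)[CH2:4][S:1]1(=O)=O>>C/[CH:6]=[CH:5]/[C:3](c1cccc(F)c1)=[CH2:4].O=[S:1]=O` was that the two carbon-sulfur bonds should break in one transition state. The step drawn here, read from left to right, is a cheletropic loss of sulfur dioxide from a 3-sulfolene to a diene. The drawing deserves a careful reading before anything else is claimed. The reactant is a five-membered ring. S1 carries two oxygens, C6 a methyl group and C3 a fluorinated aryl ring. C6-S1 and C4-S1 break. C6-C5 rises to a double bond, C3-C4 rises to a double bond and C5-C3 drops to a single bond. Three things have to be known: how high the climb is, how long each breaking bond is at the transition state, and where that transition state stands on the path.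

The forecaster reasoned that a methyl group would stabilise developing radical or cationic character at C6. That should weaken C6-S1 and leave it clearly longer at the transition state than C4-S1 at its unsubstituted methylene. The forecaster expected a demanding climb. Methyl and aryl substitution should trim it somewhat. The aryl ring would act only indirectly from its internal place on the forming diene. The fluorine was thought to do essentially nothing at its remote position. The forecaster concluded that the transition state would be central, with the bond breaking about midway and the diene only partly flattened.

Each of these claims needs its test, and the energies come first: what follows is free energy (harmonic, 1 atm) at ωB97M-V/def2-TZVP on geometries from B3LYP-D3(BJ)/def2-SVP in the gas phase wherever nothing else is named, with each barrier counted from the minimum at the reactant end of the path. How high, then, is the climb from the ring to the saddle point? The calculation gives a 30.0 kcal/mol barrier in free energy (harmonic, 1 atm) above the minimum at the reactant end of the path at ωB97M-V/def2-TZVP//B3LYP-D3(BJ)/def2-SVP in the gas phase. The blind forecast of 31.0 kcal/mol for the barrier in free energy (harmonic, 1 atm) above the minimum at the reactant end of the path at ωB97M-V/def2-TZVP//B3LYP-D3(BJ)/def2-SVP in the gas phase was 1.0 kcal/mol too high, which counts as a hit. What separates the ring from the diene and sulfur dioxide in energy? The two ends of the step are separated by a reaction energy in free energy (harmonic, 1 atm) between the minima at the two ends of the path at ωB97M-V/def2-TZVP//B3LYP-D3(BJ)/def2-SVP in the gas phase that comes to 9.4 kcal/mol.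

Lengths are the next test, beginning at the methyl end of the ring. That bond runs from C6-S1 measuring 1.85 Å at the reactant end of the path to C6-S1 measuring 2.48 Å at the transition state. The forecast of 2.60 Å for C6-S1 was 0.12 Å too long, which counts as a hit. What of the methylene end? Here the path runs from C4-S1 measuring 1.83 Å at the reactant end of the path to C4-S1 measuring 2.09 Å at the transition state. The forecast of 2.30 Å for C4-S1 was 0.21 Å too long. Set side by side, C6-S1 at the transition state, 2.48 Å, is longer than C4-S1, 2.09 Å.

Distances alone leave open how much of each bond remains. The bond orders are of Wiberg's kind, in the IAO basis and the charges are IAO charges, at B3LYP-D3(BJ)/def2-SVP. The bond order of C4-S1 at the transition state, 0.49, is larger than that of C6-S1, 0.27. The carbon frame needs checking as well, and the optimised structure has a bond order of 1.41 for C6-C5 at the transition state, a bond order of 1.25 for C3-C4 and a bond order of 1.45 for C5-C3.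

What does each atom at the breaking bonds carry? S1 goes from a charge of 1.90 e on S1 at the reactant end of the path to a charge of 1.52 e on S1 at the transition state. C6 goes from a charge of -0.28 e on C6 at the reactant end of the path to a charge of -0.12 e on C6 at the transition state. C4 goes from a charge of -0.45 e on C4 at the reactant end of the path to a charge of -0.37 e on C4 at the transition state.

The remaining question is where the saddle point stands on the path. C6-S1 stands at 64% of its change in bond order, and C4-S1 stands at 38% of its change in bond order. The two breaking bonds have made 51% of their change in bond order on average, with a synchronicity of 0.74 at the transition state. The blind forecast that the transition state would be central holds: the transition state is central.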